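Notes for later, starting from the drawing, with the groups at the reacting atoms: `Cl[C:1]#[N+:5][O-:3].C=CC(=O)OC[CH:8]=[CH2:9]>>C=CC(=O)OC[C@@H:8]1[C:1](Cl)=[N:5][O:3][CH2:9]1`.

As drawn, from left to right, this step is a 1,3-dipolar cycloaddition of a nitrile oxide to an alkene.

The left side has two molecules. One is chloronitrile oxide: chlorine sits directly on C1, C1 is triple-bonded to N5, N5 carries the formal plus charge, and O3, at the end of the chain, carries the formal minus charge. The other is allyl acrylate, which has two carbon-carbon double bonds. The one that reacts is the allyl one, C8-C9. C8 is the inner alkene carbon and bears the methylene that leads to the ester oxygen; C9 is a bare methylene end.

The right side has one molecule, an isoxazoline with chlorine on C1 and the acrylate ester side chain on C8. Two bonds form: C1-C8, joining the chlorine-bearing carbon to the substituted alkene carbon, and O3-C9, joining the oxygen to the methylene end. They close a ring of five atoms: C1, N5, O3, C9 and C8. C8-C9 drops to a single bond. C1-N5, triple on the left, is double on the right. No bond is gone outright. The formal charges on N5 and O3 are absent from the product as drawn, and C8 is a stereocentre there, drawn as one configuration.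

The level is B3LYP-D3(BJ)/def2-SVP in the gas phase, for geometries and harmonic frequencies too; the two reaction energies told here are taken between the separate, relaxed molecules of the two sides, as the product side's energy less the reactant side's; throughout this class two molecules become one; 298.15 K, every species an ideal gas at 1 atm.

This step's reaction energy: -54.3 kcal/mol in electronic energy, -35.1 kcal/mol in free energy; the correction is +19.2 kcal/mol.

Two molecules end as one, so free motion has turned into vibration: the entropy term alone comes to +16.4 kcal/mol; beside the entropy term stands +2.8 kcal/mol of zero-point energy and thermal enthalpy.

Over all 22,021 computed steps in which two molecules become one, whatever their class, none larger than 28 non-hydrogen atoms, the correction has a median of +18.1 kcal/mol, and four in five lie between +16.1 kcal/mol and +19.7 kcal/mol; for a step whose class is not counted, that gives: electronic reaction energy plus 18.1 kcal/mol, margin 2.0 kcal/mol. The margin is too narrow for some kinds of joining, though, whose correction is only about 15 kcal/mol.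

In this class by itself 1,539 steps are counted: a median correction of +17.3 kcal/mol, with four in five from +15.4 kcal/mol to +18.5 kcal/mol; this step's own correction lies over that range.

The reaction energy in free energy of a further step of this class is estimated by its electronic reaction energy plus 17.3 kcal/mol, the margin being 1.9 kcal/mol, that range's farthest reach from its median; the two margins come from how far the corrections scatter; the error of the level itself is in neither.

Worked on this step, the rule by the count of molecules gives -36.2 kcal/mol; computed: -35.1 kcal/mol; 1.1 kcal/mol apart, inside the count's margin of 2.0 kcal/mol.

The class's rule, worked likewise: -54.3 kcal/mol plus 17.3 kcal/mol gives -37.0 kcal/mol, 1.9 kcal/mol from the computed -35.1 kcal/mol, inside the class's margin of 1.9 kcal/mol; of the two the rule by the count of molecules lands nearer; a step beyond the end of the class's range that lies nearer the median can still lie inside the class's margin, which is that range's longer side.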